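`C[N-:7][N+:9]#[C:6]C(F)(F)F.C[C:4]#[C:2]CO`

Five atoms make up the ring in which the bonds change: C6, N9 and N7 from one molecule, C2 and C4 from the other. To name the two, partner A is `C[N-:7][N+:9]#[C:6]C(F)(F)F`, which bears C6, N7 and N9, and partner B is `C[C:4]#[C:2]CO`, which bears C2 and C4.

Which bonds have to change? C6-C4 forms and N7-C2 forms, and with them the ring of the product `Cc1c(C(F)(F)F)nn(C)c1CO` closes. No bond breaks outright.

Which groups stand on the reacting atoms? C6 carries the trifluoromethyl group and N7 a methyl group. On the alkyne, C4 carries a methyl group and C2 the hydroxymethyl group. The two ends of each partner are therefore unlike, and the question is how evenly the two new bonds develop.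

How close have the ends come at the saddle point? The optimised structure shows 2.33 Å for C6-C4 and 2.48 Å for N7-C2 at the transition state. For scale, the finished ring has C6-C4 measuring 1.42 Å at the product end of the path and N7-C2 measuring 1.37 Å.

How much bonding do these distances hold? Here charges are IAO charges and bond orders are Wiberg bond orders in the IAO basis, at B3LYP-D3(BJ)/def2-SVP. By that count C6-C4 has made 17% of its change in bond order at the transition state, and N7-C2 has made 13% of its change in bond order. In the calculation's judgement, at the transition state, C6-C4 and N7-C2 are about equally far along.

Where between the two sides does this point lie, and does the path pause anywhere? On the position, the saddle point is early. As to its course, the path has a single stage.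

What does it cost to bend each partner into this shape? For what comes next, energies are given in free energy (low modes after Grimme, 1 atm) at ωB97M-V/def2-TZVP//B3LYP-D3(BJ)/def2-SVP in the gas phase, unless something else is named, and a barrier is counted from the separated molecules. The breakdown is that the 10.6 kcal/mol of electronic energy to distort partner A, the 6.3 kcal/mol of electronic energy to distort partner B and the electronic interaction energy of -13.1 kcal/mol between them add up to the barrier of 3.8 kcal/mol in electronic energy above the separated molecules at B3LYP-D3(BJ)/def2-SVP in the gas phase.

How high is the climb in free energy? The computed value is a barrier of 23.4 kcal/mol in free energy (low modes after Grimme, 1 atm) above the separated molecules at ωB97M-V/def2-TZVP//B3LYP-D3(BJ)/def2-SVP in the gas phase.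

Where does the step end? The calculation finds a reaction energy in free energy (low modes after Grimme, 1 atm) between the separate, relaxed molecules of the two sides at ωB97M-V/def2-TZVP//B3LYP-D3(BJ)/def2-SVP in the gas phase that comes to -96.8 kcal/mol.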